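What does the step start from and end with? It is drawn as `[CH:8]#[N+:3][O-:9].CC[C:1]#[C:2]C>>CC[c:1]1[o:9][n:3][cH:8][c:2]1C`.

The step drawn here, read from left to right, is a 1,3-dipolar cycloaddition of a nitrile oxide to an alkyne.

What sits at the reacting atoms? On the left, `[CH:8]#[N+:3][O-:9]` is the nitrile oxide, with a hydrogen on C8, a formal positive charge on N3 and a formal negative charge on O9. The alkyne `C[C:2]#[C:1]CC` has two different ends: an ethyl group sits on C1 and a methyl group on C2.

What stands on the right? There is one molecule, `CCc1oncc1C`, an isoxazole with a ring of five atoms and no formal charges.

Which bonds are new? C8-C2 forms between the nitrile oxide carbon and the alkyne carbon that bears the methyl group. O9-C1 forms between the oxide oxygen and the alkyne carbon that bears the ethyl group.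

Which bonds are gone? No atom parts from a neighbour. C2-C1 and C8-N3 are each drawn as a triple bond on the left and as a ring bond on the right.

The geometries, the harmonic frequencies and the energies all come from one level, B3LYP-D3(BJ)/def2-SVP in the gas phase; a reaction energy here is the product side's energy less the reactant side's, taken between the separate, relaxed molecules of the two sides; the class is one in which two molecules become one; each species counts as an ideal gas at 1 atm, 298.15 K.

The electronic reaction energy of this step, -80.2 kcal/mol, becomes -61.7 kcal/mol in free energy: the correction amounts to +18.5 kcal/mol.

Two molecules end as one, so free motion has turned into vibration: the entropy term alone comes to +14.8 kcal/mol; beside the entropy term stands +3.7 kcal/mol of zero-point energy and thermal enthalpy.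

For the 22,021 computed steps of whatever class in which two molecules become one, the largest with 28 non-hydrogen atoms, the median correction is +18.1 kcal/mol, four in five from +16.1 kcal/mol to +19.7 kcal/mol; so a step of no known class is estimated by its electronic reaction energy plus 18.1 kcal/mol, with 2.0 kcal/mol as the margin. That margin comes from the classes counted, most of them cycloadditions, and does not hold for every class: many steps that join two molecules add only about 15 kcal/mol.

Narrowed to this class (231 counted steps) the median correction is +18.6 kcal/mol and four in five fall between +17.1 kcal/mol and +20.4 kcal/mol; this step lies inside that range.

On a further step of the class the estimate of the reaction energy in free energy is its electronic reaction energy plus 18.6 kcal/mol, give or take 1.8 kcal/mol, as far as that range reaches from the median; what the margin covers is the correction's spread, not the error of a reaction energy.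

For this step the coarser estimate is -62.1 kcal/mol, the computed value -61.7 kcal/mol: 0.4 kcal/mol away, inside the coarser rule's margin of 2.0 kcal/mol.

With the class known, -80.2 kcal/mol plus 18.6 kcal/mol comes to -61.6 kcal/mol, which leaves 0.1 kcal/mol to the computed -61.7 kcal/mol, inside the class's margin of 1.8 kcal/mol; the nearer estimate is the class's.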